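`CO[C:8](=O)[C@@:9]1(C)[CH:4]=[CH:2][C:1](c2cc(F)cc(F)c2)=[CH:5]1`

The ring carbon C9 is the one saturated carbon of the ring, and it carries a methyl group and the ester group, attached through its carbonyl carbon C8. The ring neighbours of C9 are C4 and C5, each bearing one hydrogen. The difluorophenyl group stands on C1, which lies between C5 and C2. The step runs `CO[C:8](=O)[C@@:9]1(C)[CH:4]=[CH:2][C:1](c2cc(F)cc(F)c2)=[CH:5]1>>CO[C:8](=O)[C@@H:4]1[C:9](C)=[CH:5][C:1](c2cc(F)cc(F)c2)=[CH:2]1`. As drawn, C8-C4 forms and C8-C9 breaks. C9-C5 rises to a double bond, and C2-C1 rises to a double bond. C4-C2 drops to a single bond, and C1-C5 drops to a single bond.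

The step drawn here, read from left to right, is a [1,5]-sigmatropic shift of an acyl group around a cyclopentadiene ring.

The forecaster reasoned that a carbonyl-bearing group would migrate well. The empty orbital of the carbonyl carbon should accept electron density from the ring in the bridged transition state, and the oxygen lone pairs should help the partly bonded carbon. The forecaster expected a barrier clearly below that of an alkyl group and somewhat below that of a plain hydrogen on the same ring. The forecaster judged the new diene to be the more substituted one. It reasoned that the conjugation of the ester should stay the same, since the group would sit on a saturated carbon in both isomers. The forecaster concluded that the step should be modestly downhill.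

What follows is electronic energy at ωB97M-V/def2-TZVP on geometries from B3LYP-D3(BJ)/def2-SVP in the gas phase wherever nothing else is named, with each barrier counted from the reactant at its lowest located minimum. The calculation finds a barrier in electronic energy above the reactant at its lowest located minimum at ωB97M-V/def2-TZVP//B3LYP-D3(BJ)/def2-SVP in the gas phase that comes to 30.6 kcal/mol. As to the height of this climb, the blind forecast of 26.0 kcal/mol for the barrier in electronic energy above the reactant at its lowest located minimum at ωB97M-V/def2-TZVP//B3LYP-D3(BJ)/def2-SVP in the gas phase came out 4.6 kcal/mol too low.

That figure is bare electronic energy, and the other kinds of energy can now be taken in turn. Zero-point energy is the vibrational energy that a molecule retains even in its lowest vibrational state. Including that term yields a barrier in electronic energy with zero-point energy above the reactant at its lowest located minimum at ωB97M-V/def2-TZVP//B3LYP-D3(BJ)/def2-SVP in the gas phase that comes to 29.2 kcal/mol. Enthalpy comes next, with a barrier in enthalpy above the reactant at its lowest located minimum at ωB97M-V/def2-TZVP//B3LYP-D3(BJ)/def2-SVP in the gas phase that comes to 29.0 kcal/mol. The harmonic treatment then brings a barrier in free energy (harmonic, 1 atm) above the reactant at its lowest located minimum at ωB97M-V/def2-TZVP//B3LYP-D3(BJ)/def2-SVP in the gas phase that comes to 31.3 kcal/mol. Treating the low modes after Grimme leads to a barrier in free energy (low modes after Grimme, 1 atm) above the reactant at its lowest located minimum at ωB97M-V/def2-TZVP//B3LYP-D3(BJ)/def2-SVP in the gas phase that comes to 30.2 kcal/mol. The other standard state appears in a barrier in free energy (low modes after Grimme, 1 M) above the reactant at its lowest located minimum at ωB97M-V/def2-TZVP//B3LYP-D3(BJ)/def2-SVP in the gas phase that comes to 30.2 kcal/mol.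

The geometries can also be kept while the method of the energy changes. On the geometries optimised at B3LYP-D3(BJ)/def2-SVP, the saddle point's and those of the minima on both sides, the barrier in electronic energy above the reactant at its lowest located minimum in the gas phase comes to 28.2 kcal/mol at B3LYP-D3(BJ)/def2-SVP, 28.7 kcal/mol at M06-2X/6-31G(d), 30.5 kcal/mol at ωB97X-D/6-311+G(d,p), 30.4 kcal/mol at ωB97X-D/def2-TZVP and 30.6 kcal/mol at ωB97M-V/def2-TZVP. Taking the level of the geometries as the reference, set against B3LYP-D3(BJ)/def2-SVP, ωB97X-D/def2-TZVP//B3LYP-D3(BJ)/def2-SVP raises the barrier, counted from the reactant at its lowest located minimum, by 2.2 kcal/mol, both in electronic energy in the gas phase.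

The step leads to the isomer with the ester group on C4. The path ends with a reaction energy in electronic energy between the minima at the two ends of the path at ωB97M-V/def2-TZVP//B3LYP-D3(BJ)/def2-SVP in the gas phase that comes to -2.4 kcal/mol. The blind forecast of -4.0 kcal/mol for the reaction energy in electronic energy between the separate, relaxed molecules of the two sides at ωB97M-V/def2-TZVP//B3LYP-D3(BJ)/def2-SVP in the gas phase came out 0.8 kcal/mol too low, which counts as a hit.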